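What has to happen to the atoms in `O=[C:3]([N:9]=[N+:6]=[N-:1])[C:5]1(c2ccccc2Cl)CC1>>[N:1]#[N:6].O=[C:3]=[N:9][C:5]1(c2ccccc2Cl)CC1`, and what does the barrier of this step tell me about the next step of its class?

As drawn, from left to right, this step is a Curtius rearrangement.

Begin with the bonds that have to be made and broken. C5-N9 forms, while C5-C3 and N9-N6 break. Two further bonds change their order: C3-N9 rises to a double bond, and N6-N1, drawn as a double bond on the left, rises to a triple bond.

Now look at what carries those bonds. The reactant is an acyl azide. C3 is a carbonyl carbon: it holds the oxygen by a double bond, and its two single bonds go to N9 and C5. N9 starts the azide chain, which runs on through N6 to N1, with a formal plus charge drawn on N6 and a formal minus charge on N1. C5 bears no hydrogen. Its four neighbours are C3, a carbon of the aryl group and two methylene carbons. Those methylene carbons belong to a cyclopropane ring, a ring of three carbons, and C5 is the third member of that ring. The aryl group is a benzene ring with a chlorine on the carbon next to the one bound to C5. No bond of either ring changes.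

What is new on the right is an isocyanate: C5, with its ring and its aryl group, now stands on nitrogen, and C3 bears two double bonds, one to oxygen and one to N9. The other product is neutral dinitrogen, made of N1 and N6.

Counted from the reactant at its lowest located minimum: electronic energies, gas phase, geometries from B3LYP-D3(BJ)/def2-SVP throughout.

-3.7 kcal/mol: by so much this step's barrier moves from M06-2X/def2-TZVP, 35.9 kcal/mol, to ωB97M-V/def2-TZVP, 32.2 kcal/mol.

Among the 203 steps of its class computed alike the median move is -3.8 kcal/mol; between -4.3 kcal/mol and -3.4 kcal/mol lie eight of ten: this step lies inside that span.

In eight of ten or more of these steps the class's median, added to the barrier at M06-2X/def2-TZVP, gave the barrier at ωB97M-V/def2-TZVP to within 0.5 kcal/mol: on a next step of the class computed alike allow for that much.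

Held against this step: the sum, 32.1 kcal/mol, lies 0.1 kcal/mol from the barrier at ωB97M-V/def2-TZVP, 32.2 kcal/mol: inside the allowance.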